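The reaction `C/[N+:3]([CH2-:4])=[CH:1]\C#N.O=[N+]([O-])[CH:9]=[CH2:7]>>C[N:3]1[CH2:4][CH2:7][C@@H:9]([N+](=O)[O-])[C@H:1]1C#N` has two bonds to make, C1-C9 and C4-C7, and none to break. C9-C7 is the double bond of nitroethene, `[CH2:7]=[CH:9][N+](=O)[O-]`, and drops to a single bond. The other partner, `[CH2-:4]/[N+:3](C)=[CH:1]/C#N`, is an azomethine ylide: N3 bears a formal positive charge, a methyl group, a double bond to C1 and a single bond to C4, and C4 is a methylene carbon with a formal negative charge. C1 carries the cyano group and one hydrogen. In nitroethene, C9 carries the nitro group and one hydrogen, and C7 is the terminal methylene carbon. Reading the labels across the arrow pairs the ends of the two partners: the ylide's termini C1 and C4 meet the alkene carbons C9 and C7. C4 is joined to C7, so the two methylene carbons become neighbours. C1 is joined to C9, so the carbons bearing the cyano and nitro groups stand side by side in the product. The ring of `C[N:3]1[CH2:4][CH2:7][C@@H:9]([N+](=O)[O-])[C@H:1]1C#N` runs N3, C4, C7, C9, C1 and back to N3, five atoms in all. The methyl group stays on N3, the cyano group on C1 and the nitro group on C9. As drawn, the product has no formal charge on N3 or C4, and the nitro group alone still shows separated charges. C1 and C9 each end as stereocentres, with the configuration drawn in the product. The step passes through one transition state, of endo shape. How high is that saddle point?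

Energies are electronic, at B3LYP-D3(BJ)/def2-SVP; the barrier is counted from the complex of the two partners; each number in a solvent rests on single points at the gas-phase geometries and is set against the gas phase; 0.5 kcal/mol or less counts as about the same. For the passage through the endo transition state, the calculation gives a barrier of 0.6 kcal/mol in the gas phase. For acetonitrile, the conductor-like model lowers the barrier by 0.2 kcal/mol; SMD lowers it by 0.1 kcal/mol: both count as about the same as in the gas phase. For toluene, the conductor-like model lowers the barrier by 0.1 kcal/mol; SMD leaves it unchanged to the tenth of a kcal/mol: both count as about the same as in the gas phase. In the conductor-like model the barrier comes out about the same in acetonitrile and in toluene: 0.1 kcal/mol apart. Charges are IAO charges. The labelled atoms are N3, the nitrogen bearing the methyl group; C1, the carbon bearing the cyano group; C4, the methylene carbon of the ylide; C9, the carbon bearing the nitro group; and C7, the terminal methylene carbon of nitroethene; at these atoms C1-C9 and C4-C7 form, and C9-C7 and C1-N3 each drop to a single bond. At the transition state the labelled atoms bear about as much charge, signs aside, as at the reactant end of the path. In every 100 steps computed alike whose labelled atoms bear about as much charge, signs aside, at the transition state, acetonitrile in the conductor-like model lowers the barrier in 48, raises it in 17 and leaves it about the same in 35: this step belongs to the 35 with about the same barrier; in SMD acetonitrile leaves this step's barrier about the same.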